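Start with what is certain: every path begins from the same two molecules, the diene `COC(=O)[C:6]1=[CH:7][CH:3]=[CH:1]C1` and the aldehyde `FC[CH:2]=[O:9]`. The ester group sits on C6, and C6 and C1 are the ends of the diene. C2 and O9 are the ends of the carbonyl group, and C2 carries the fluoromethyl group. Two bonds form on every path, and the paths differ in which ends meet. The meta paths close C1-C2 and C6-O9. The ortho paths close C6-C2 and C1-O9. Each pairing then comes under two names, endo and exo. The endo meta path ends at `COC(=O)[C@:6]12[CH:7]=[CH:3][C@H:1](C1)[C@@H:2](CF)[O:9]2` and the exo meta path at `COC(=O)[C@@:6]12[CH:7]=[CH:3][C@@H:1](C1)[C@@H:2](CF)[O:9]2`. The endo ortho path ends at `COC(=O)[C@:6]12[CH:7]=[CH:3][C@H:1](C1)[O:9][C@H:2]2CF` and the exo ortho path at `COC(=O)[C@:6]12[CH:7]=[CH:3][C@H:1](C1)[O:9][C@@H:2]2CF`. On every path C2-O9, C6-C7 and C1-C3 drop to single bonds and C3-C7 rises to a double bond. At each transition state the reacting atoms form a ring of six atoms.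

Two things are open. Does the pairing of the ends separate the barriers? Does the endo or exo name separate them? Neither can be answered before the saddle points have been looked at.

Bond orders are Wiberg bond orders in the IAO basis, at B3LYP-D3(BJ)/def2-SVP. With that yardstick in hand, how long is each new bond, and how far has it come?

The endo meta path shows 1.90 Å for C1-C2 and 2.11 Å for C6-O9 at the transition state of the endo meta path. C1-C2 has made 57% of its change in bond order, and C6-O9 has made 35% of its change in bond order.

The exo meta path has 1.90 Å for C1-C2 and 2.13 Å for C6-O9 at the transition state of the exo meta path. C1-C2 has made 58% of its change in bond order, and C6-O9 has made 33% of its change in bond order.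

The endo ortho path has 2.02 Å for C6-C2 and 1.96 Å for C1-O9 at the transition state of the endo ortho path. C6-C2 has made 51% of its change in bond order, and C1-O9 has made 44% of its change in bond order.

The exo ortho path shows 2.01 Å for C6-C2 and 1.99 Å for C1-O9 at the transition state of the exo ortho path. C6-C2 has made 52% of its change in bond order, and C1-O9 has made 43% of its change in bond order.

Next comes energy, and a barrier needs its terms stated: unless something else is named, barriers are counted from the separated molecules and given in electronic energy, in the gas phase, at ωB97M-V/def2-TZVP//B3LYP-D3(BJ)/def2-SVP. Set side by side, the four paths stand in rising order of the barrier in electronic energy above the separated molecules at ωB97M-V/def2-TZVP//B3LYP-D3(BJ)/def2-SVP in the gas phase: the endo ortho path, 17.2 kcal/mol, and the exo ortho path, 18.0 kcal/mol, about the same; the endo meta path, 19.2 kcal/mol; the exo meta path, 20.6 kcal/mol.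

Can the two ortho paths be told apart? In the calculation, the barrier in electronic energy above the separated molecules at ωB97M-V/def2-TZVP//B3LYP-D3(BJ)/def2-SVP in the gas phase of the exo ortho path and that of the endo ortho path lie 0.8 kcal/mol apart, which counts as about the same. The endo ortho path and the exo ortho path lie too close to name a winner.

What separates the ortho and meta pairings on the endo side? Here the barrier in electronic energy above the separated molecules at ωB97M-V/def2-TZVP//B3LYP-D3(BJ)/def2-SVP in the gas phase of the endo ortho path lies 2.0 kcal/mol below that of the endo meta path. Across the whole series the calculation spans a range of 3.4 kcal/mol between the lowest and the highest value of the barrier in electronic energy above the separated molecules at ωB97M-V/def2-TZVP//B3LYP-D3(BJ)/def2-SVP in the gas phase in the series.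

Where on its path does each saddle point stand? The transition state is central in all four paths. And within the meta pairing, which new bond has come further? At the transition state of the endo meta path, C1-C2 is further along than C6-O9, and C1-C2 is further along than C6-O9 at the transition state of the exo meta path.

Do these barriers hang on the method? A second reading comes from the method of the geometries, with a barrier on the endo ortho path of 13.1 kcal/mol in electronic energy above the separated molecules at B3LYP-D3(BJ)/def2-SVP in the gas phase. Beside it stands a barrier on the exo ortho path of 14.0 kcal/mol in electronic energy above the separated molecules at B3LYP-D3(BJ)/def2-SVP in the gas phase. The meta pairing shows a barrier on the endo meta path of 15.5 kcal/mol in electronic energy above the separated molecules at B3LYP-D3(BJ)/def2-SVP in the gas phase. The same reading also gives a barrier on the exo meta path of 16.6 kcal/mol in electronic energy above the separated molecules at B3LYP-D3(BJ)/def2-SVP in the gas phase.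

One question remains, on where each path ends. The calculation places the four products in rising order of the reaction energy in electronic energy between the separate, relaxed molecules of the two sides at ωB97M-V/def2-TZVP//B3LYP-D3(BJ)/def2-SVP in the gas phase: the endo ortho path, -11.7 kcal/mol, and the exo ortho path, -11.7 kcal/mol, about the same; the endo meta path, -9.7 kcal/mol, and the exo meta path, -9.3 kcal/mol, about the same.

Does the reaction energy go along with the barrier here?

Among the four paths, in every pair that differs in both, the lower barrier in electronic energy above the separated molecules at ωB97M-V/def2-TZVP//B3LYP-D3(BJ)/def2-SVP in the gas phase goes with the lower reaction energy between the separate, relaxed molecules of the two sides; in one further pair the barrier differs though the reaction energy does not.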